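The diene `C/[CH:5]=[CH:6]\[CH:1]=[CH2:3]` and the aldehyde `Fc1cc(F)cc([CH:2]=[O:9])c1` can join along four paths, and all four start from these same two molecules. In the diene, C5 carries the methyl group and C3 is the methylene end; in the aldehyde, C2 carries the difluorophenyl ring and is double-bonded to O9. Two choices separate the paths. One is which end of the diene meets which end of the carbonyl group. On the ortho paths, C5-C2 and C3-O9 form, as in the endo ortho reaction `C/[CH:5]=[CH:6]\[CH:1]=[CH2:3].Fc1cc(F)cc([CH:2]=[O:9])c1>>C[C@@H:5]1[CH:6]=[CH:1][CH2:3][O:9][C@H:2]1c1cc(F)cc(F)c1`. On the meta paths, C3-C2 and C5-O9 form, as in the endo meta reaction `C/[CH:5]=[CH:6]\[CH:1]=[CH2:3].Fc1cc(F)cc([CH:2]=[O:9])c1>>C[C@H:5]1[CH:6]=[CH:1][CH2:3][C@H:2](c2cc(F)cc(F)c2)[O:9]1`. The other choice goes by the names endo and exo, and each pairing of ends comes in both forms. The ortho products are `C[C@@H:5]1[CH:6]=[CH:1][CH2:3][O:9][C@H:2]1c1cc(F)cc(F)c1` for endo and `C[C@@H:5]1[CH:6]=[CH:1][CH2:3][O:9][C@@H:2]1c1cc(F)cc(F)c1` for exo; the meta products are `C[C@H:5]1[CH:6]=[CH:1][CH2:3][C@H:2](c2cc(F)cc(F)c2)[O:9]1` for endo and `C[C@@H:5]1[CH:6]=[CH:1][CH2:3][C@H:2](c2cc(F)cc(F)c2)[O:9]1` for exo. The two products of a pair have the same connectivity and differ in configuration at one ring carbon. Each product holds a six-membered ring with one oxygen atom. In every case C6-C1 rises to a double bond, while C5-C6, C1-C3 and C2-O9 drop to single bonds.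

By bond order is meant the Wiberg bond order in the IAO basis, by charge the IAO charge, at B3LYP-D3(BJ)/def2-SVP. How far have the two new bonds come at each transition state, how high is each barrier, and which path is favoured? Does the choice between endo and exo matter as well? Here the level is ωB97M-V/def2-TZVP//B3LYP-D3(BJ)/def2-SVP in the gas phase, energies are told in electronic energy and a barrier is measured from the separated molecules, save where something else is named. At each transition state the reacting atoms form a ring of six atoms.

The endo ortho path comes up for inspection here. Its optimised saddle point has lengths of 2.09 Å for C5-C2 and 1.96 Å for C3-O9 at the transition state of the endo ortho path, and C5-C2 and C3-O9 are about equally far along at the transition state of the endo ortho path. That geometry comes with a barrier of 27.8 kcal/mol in electronic energy above the separated molecules at ωB97M-V/def2-TZVP//B3LYP-D3(BJ)/def2-SVP in the gas phase on the endo ortho path. The endo meta path pairs the ends the other way, and its saddle point has lengths of 2.10 Å for C3-C2 and 2.00 Å for C5-O9 at the transition state of the endo meta path. The calculation assigns it a barrier of 26.6 kcal/mol in electronic energy above the separated molecules at ωB97M-V/def2-TZVP//B3LYP-D3(BJ)/def2-SVP in the gas phase on the endo meta path. On the exo side, the ortho saddle point has lengths of 2.14 Å for C5-C2 and 1.95 Å for C3-O9 at the transition state of the exo ortho path, and at the transition state of the exo ortho path, C5-C2 and C3-O9 are about equally far along. Its energy is a barrier of 30.3 kcal/mol in electronic energy above the separated molecules at ωB97M-V/def2-TZVP//B3LYP-D3(BJ)/def2-SVP in the gas phase on the exo ortho path. The exo meta saddle point has lengths of 2.12 Å for C3-C2 and 2.01 Å for C5-O9 at the transition state of the exo meta path. With it goes a barrier of 28.8 kcal/mol in electronic energy above the separated molecules at ωB97M-V/def2-TZVP//B3LYP-D3(BJ)/def2-SVP in the gas phase on the exo meta path. As for the place on the path, the transition state is central in all four paths.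

Now the comparison of the two endo paths: from the endo meta path to the endo ortho path the barrier in electronic energy above the separated molecules at ωB97M-V/def2-TZVP//B3LYP-D3(BJ)/def2-SVP in the gas phase goes up by 1.2 kcal/mol, from 26.6 kcal/mol to 27.8 kcal/mol. On these numbers, the endo meta path is favoured over the endo ortho path, of the paths computed. Across the whole set, the lowest barrier in electronic energy above the separated molecules at ωB97M-V/def2-TZVP//B3LYP-D3(BJ)/def2-SVP in the gas phase in the series is 26.6 kcal/mol, on the endo meta path. At the other extreme of the set, the highest barrier in electronic energy above the separated molecules at ωB97M-V/def2-TZVP//B3LYP-D3(BJ)/def2-SVP in the gas phase in the series is 30.3 kcal/mol, on the exo ortho path. The four paths span a range of 3.7 kcal/mol between the lowest and the highest value of the barrier in electronic energy above the separated molecules at ωB97M-V/def2-TZVP//B3LYP-D3(BJ)/def2-SVP in the gas phase in the series. Within the exo forms, the barrier in electronic energy above the separated molecules at ωB97M-V/def2-TZVP//B3LYP-D3(BJ)/def2-SVP in the gas phase on the exo meta path, 28.8 kcal/mol, is lower than that on the exo ortho path, 30.3 kcal/mol. Within the meta forms, the barrier in electronic energy above the separated molecules at ωB97M-V/def2-TZVP//B3LYP-D3(BJ)/def2-SVP in the gas phase on the exo meta path, 28.8 kcal/mol, is higher than that on the endo meta path, 26.6 kcal/mol.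

What differs between the two pairings of ends at the transition state? The charges on the two ends of the diene are one thing to compare. The endo ortho structure carries a charge of -0.13 e on C5 at the transition state of the endo ortho path and a charge of -0.12 e on C3. The endo meta structure carries a charge of -0.29 e on C3 at the transition state of the endo meta path and a charge of 0.04 e on C5.

For the reaction as a whole, in rising order of the reaction energy in electronic energy between the separate, relaxed molecules of the two sides at ωB97M-V/def2-TZVP//B3LYP-D3(BJ)/def2-SVP in the gas phase: the exo meta path, -28.3 kcal/mol; the endo meta path, -27.2 kcal/mol; the exo ortho path, -25.8 kcal/mol, and the endo ortho path, -25.7 kcal/mol, about the same. Does the reaction energy go along with the barrier here? Among the four paths, in three of the four pairs that differ in both, the lower barrier in electronic energy above the separated molecules at ωB97M-V/def2-TZVP//B3LYP-D3(BJ)/def2-SVP in the gas phase goes with the lower reaction energy between the separate, relaxed molecules of the two sides, in the other one with the higher; in one further pair the barrier differs though the reaction energy does not.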